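`C[C@@:8](c1cccc(F)c1)([CH2:4][CH:6]=[CH2:1])[CH:3]=[CH2:7]`

How high is the barrier of this step, and which of its many numbers should I quote?

Start with what the drawing shows. C8 is a quaternary carbon: it carries a methyl group, a phenyl ring with fluorine in the meta position, the methylene carbon C4 and the vinyl carbon C3. C4 is joined to C6, which is double-bonded to the terminal C1. C3 is double-bonded to the terminal C7. Here is the reaction as drawn: `C[C@@:8](c1cccc(F)c1)([CH2:4][CH:6]=[CH2:1])[CH:3]=[CH2:7]>>C/[C:8](c1cccc(F)c1)=[CH:3]\[CH2:7][CH2:1][CH:6]=[CH2:4]`.

As drawn, from left to right, this step is a Cope rearrangement.

C1-C7 forms and C4-C8 breaks. C6-C4 and C8-C3 each rise to a double bond, while C1-C6 and C3-C7 each drop to a single bond. At the transition state the reacting atoms form a ring of six atoms, a chair.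

From these structures, one would expect the substituents on C8 to matter. The forecaster reasoned that the aryl ring would stabilise the partial radical or allylic character left at C8. The forecaster expected the quaternary centre to raise the reactant's energy relative to the partly broken transition state. The meta fluorine should change little. The barrier should therefore sit below that of the bare parent diene. The forecaster reasoned that greater alkene substitution and conjugation with the arene would favour the product, so the step should be clearly downhill.

Now we need numbers, and numbers need a convention. The level is ωB97M-V/def2-TZVP//B3LYP-D3(BJ)/def2-SVP in the gas phase, the energies are given in electronic energy and a barrier is counted from the reactant at its lowest located minimum, unless something else is named. For this saddle point, the calculation gives a barrier of 36.6 kcal/mol above the reactant at its lowest located minimum, in electronic energy at ωB97M-V/def2-TZVP//B3LYP-D3(BJ)/def2-SVP in the gas phase. On the height of the climb, the blind forecast of 29.0 kcal/mol for the barrier in electronic energy above the reactant at its lowest located minimum at ωB97M-V/def2-TZVP//B3LYP-D3(BJ)/def2-SVP in the gas phase turned out 7.6 kcal/mol too low.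

That is one number of several, so let us go one kind of energy at a time. Zero-point energy is the vibrational energy that a molecule keeps even in its lowest vibrational state. Including it, we reach a barrier of 35.8 kcal/mol above the reactant at its lowest located minimum, in electronic energy with zero-point energy at ωB97M-V/def2-TZVP//B3LYP-D3(BJ)/def2-SVP in the gas phase. Enthalpy brings a barrier of 35.2 kcal/mol above the reactant at its lowest located minimum, in enthalpy at ωB97M-V/def2-TZVP//B3LYP-D3(BJ)/def2-SVP in the gas phase. Free energy comes next, with a barrier of 37.1 kcal/mol above the reactant at its lowest located minimum, in free energy (harmonic, 1 atm) at ωB97M-V/def2-TZVP//B3LYP-D3(BJ)/def2-SVP in the gas phase. The other standard state gives a barrier of 37.1 kcal/mol above the reactant at its lowest located minimum, in free energy (harmonic, 1 M) at ωB97M-V/def2-TZVP//B3LYP-D3(BJ)/def2-SVP in the gas phase. Treating the low modes differently gives a barrier of 36.7 kcal/mol above the reactant at its lowest located minimum, in free energy (low modes after Grimme, 1 atm) at ωB97M-V/def2-TZVP//B3LYP-D3(BJ)/def2-SVP in the gas phase. With that treatment and the other standard state, we arrive at a barrier of 36.7 kcal/mol above the reactant at its lowest located minimum, in free energy (low modes after Grimme, 1 M) at ωB97M-V/def2-TZVP//B3LYP-D3(BJ)/def2-SVP in the gas phase.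

What happens when only the level of theory changes? Keeping the structures of the saddle point and of the minima on both sides as B3LYP-D3(BJ)/def2-SVP gave them, the barrier in electronic energy above the reactant at its lowest located minimum in the gas phase is 28.8 kcal/mol at B3LYP-D3(BJ)/def2-SVP, 34.0 kcal/mol at M06-2X/def2-TZVP, 36.7 kcal/mol at ωB97X-D/6-311+G(d,p) and 36.6 kcal/mol at ωB97M-V/def2-TZVP. From B3LYP-D3(BJ)/def2-SVP to M06-2X/def2-TZVP//B3LYP-D3(BJ)/def2-SVP the barrier, counted from the reactant at its lowest located minimum, rises by 5.2 kcal/mol; both barriers are in electronic energy in the gas phase. In the same comparison, from B3LYP-D3(BJ)/def2-SVP to ωB97X-D/6-311+G(d,p)//B3LYP-D3(BJ)/def2-SVP the barrier, counted from the reactant at its lowest located minimum, rises by 7.9 kcal/mol; both barriers are in electronic energy in the gas phase.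

Where does the step lead? The calculation reports a reaction energy of -8.3 kcal/mol between the minima at the two ends of the path, in electronic energy at B3LYP-D3(BJ)/def2-SVP in the gas phase. It then has a reaction energy of -5.7 kcal/mol between the minima at the two ends of the path, in electronic energy at ωB97M-V/def2-TZVP//B3LYP-D3(BJ)/def2-SVP in the gas phase. It closes with a reaction energy of -3.3 kcal/mol between the reactant and the product, each at its lowest located minimum, in electronic energy at ωB97M-V/def2-TZVP//B3LYP-D3(BJ)/def2-SVP in the gas phase. The blind forecast of -10.0 kcal/mol for the reaction energy in electronic energy between the reactant and the product, each at its lowest located minimum at ωB97M-V/def2-TZVP//B3LYP-D3(BJ)/def2-SVP in the gas phase turned out 6.7 kcal/mol too low.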